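In `C=[C:9](C)[CH2:1][NH:2][CH:6]=O>>[NH:2]=[CH2:1].C=[C:9](C)[CH:6]=O`, C9-C6 has to be made, and C1-C9 and N2-C6 have to be broken. In this step a carbon-carbon bond forms, a carbon-carbon bond breaks, a carbon-nitrogen bond breaks and a carbon-nitrogen single bond becomes a double bond; the steps of its class, steps that start from one molecule, taken from two public data sets and computed anew, all share this pattern of bonds between the same elements. Membership goes by the changing bonds and by which of them share an atom, not by what else the molecule bears; the largest member has 10 non-hydrogen atoms.

The reactant is a formamide whose nitrogen, N2, carries one hydrogen, the formyl carbon C6 and the methylene carbon C1. C6 bears one hydrogen and a double bond to oxygen. C1 bears two hydrogens and links N2 to C9, an alkene carbon that also carries a methyl group and a double bond to a terminal methylene carbon. The four atoms that take part in the bond changes lie in the drawn reactant as an open chain in the sequence C9, C1, N2, C6, with C9 and C6 at its two ends. At the saddle point the reacting atoms form a ring of four atoms. One neutral molecule gives two neutral molecules, and no formal charge appears on either side. C1-N2 rises to a double bond in methanimine, with two hydrogens on C1 and one on N2. The other product is methacrolein, an unsaturated aldehyde in which the alkene carbon C9 now bears the formyl carbon C6 in place of C1.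

Both barriers are electronic energies in the gas phase, counted from the minimum at the reactant end of the path, on geometries from B3LYP-D3(BJ)/def2-SVP. +2.0 kcal/mol: by so much this step's barrier moves from B3LYP-D3(BJ)/def2-SVP, 96.3 kcal/mol, to ωB97M-V/def2-TZVP, 98.3 kcal/mol. Of its class 162 steps are computed alike: for them that move has a median of +2.0 kcal/mol, and eight of ten lie between -2.4 kcal/mol and +4.5 kcal/mol: this step lies inside that span. The class moves by +2.0 kcal/mol in the median, by less than its allowance; on a single step the median may help or not; what carries over to a next step computed alike is the barrier at B3LYP-D3(BJ)/def2-SVP plus the class's median, with an allowance of 4.4 kcal/mol, as an estimate of the barrier at ωB97M-V/def2-TZVP: the sum lay that near in eight of ten or more of the steps counted. With nothing added this step's barriers at B3LYP-D3(BJ)/def2-SVP and at ωB97M-V/def2-TZVP lie 2.0 kcal/mol apart; the class's median added gives a sum of 98.3 kcal/mol, 0.0 kcal/mol away: within the allowance. This step is one of the 162 steps counted.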